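`O=c1o[cH:2][cH:4][cH:6][cH:3]1.c1ccc([CH:7]=[CH2:5])nc1>>O=C1O[C@H:2]2[CH:4]=[CH:6][C@@H:3]1[CH2:5][C@H:7]2c1ccccn1`

`O=c1o[cH:2][cH:4][cH:6][cH:3]1.C1CC1[CH:7]=[CH2:5]>>O=C1O[C@H:2]2[CH:4]=[CH:6][C@@H:3]1[CH2:5][C@H:7]2C1CC1`

As drawn, from left to right, either reaction is a Diels-Alder reaction of a 2-pyrone with an alkene.

The single change between the two structures is the group on C7: a pyridine ring in the 2-pyridyl member, a cyclopropane ring in the cyclopropyl member. In the 2-pyridyl member, C7 is joined to the ring carbon next to the nitrogen of the six-membered pyridine ring. In the cyclopropyl member, C7 is joined to one carbon of a three-membered all-carbon ring. C7 is one of the two alkene carbons, and the group stands directly on this atom, which gains a bond. The other alkene carbon, C5, is a methylene end and carries no group. The pyrone is the same in both members: a six-membered lactone ring in which the ring oxygen links the carbonyl carbon to C2, and the chain C2, C4, C6, C3 leads back to the carbonyl carbon. Two bonds form, C3-C5 and C2-C7, and none breaks. C3-C6 and C4-C2 drop to single bonds, C6-C4 rises to a double bond, and C5-C7 drops to a single bond. Each product is a bicyclic lactone in which three two-atom bridges link C2 and C3: the ester unit, the C4-C6 alkene and the saturated C5-C7 unit, with the changed group on C7.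

Electronic energy and the level B3LYP-D3(BJ)/def2-SVP hold for every barrier here; two barriers that lie 1.0 kcal/mol or less apart count as too close to call; for either member a barrier is the height above the separated molecules; both media are asked on one set of geometries, optimised in the gas phase.

The barriers in the gas phase are 14.7 kcal/mol for the 2-pyridyl member and 17.6 kcal/mol for the cyclopropyl member: the two lie 2.9 kcal/mol apart, and the 2-pyridyl member has the lower barrier.

In a conductor-like polarizable continuum model of acetonitrile the calculation gives 16.0 kcal/mol for the 2-pyridyl member and 18.3 kcal/mol for the cyclopropyl member; between the two lies a gap of 2.3 kcal/mol, the 2-pyridyl member being the lower.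

The 2-pyridyl member's barrier moves by +1.3 kcal/mol from the gas phase to the conductor-like model of acetonitrile, the cyclopropyl member's by +0.7 kcal/mol; with its sign, as the cyclopropyl member's barrier less the 2-pyridyl member's, the gap reads +2.9 kcal/mol and then +2.3 kcal/mol: a move of 0.6 kcal/mol.

With 178 pairs of 125 reactions of this class counted, a gap moves by 0.7 kcal/mol in the median where a barrier moves by 0.6 kcal/mol (sizes alone), and by 1.2 kcal/mol or less in eight pairs of ten; of the 128 pairs whose gap is called in the gas phase, the order is kept in the conductor-like model of acetonitrile by 111, turned round by none and too close to call for 17; this pair is among those counted.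

If a further pair of this class is in question, the gap in the gas phase carries over to the conductor-like model of acetonitrile as it is, within 1.2 kcal/mol in eight cases of ten; the barriers themselves move no further in this class: 0.6 kcal/mol in the median against 0.7 kcal/mol; these numbers leave aside how near the continuum model comes to the truth.

With 0.6 kcal/mol, the move of this pair's gap lies within the 1.2 kcal/mol that eight of ten keep; and the order stands: the lower barrier is the 2-pyridyl member's in the gas phase and in the conductor-like model of acetonitrile.

How often such an estimate holds was counted on some computed cases of the class; for further cases it may hold less often.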